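Which bonds have to be made, and which ones change, in `FC(F)[C:7]#[N+:4][S-:2].CC(=O)O[CH:5]=[C:3](C)C>>CC(=O)O[C@@H:5]1[S:2][N:4]=[C:7](C(F)F)[C:3]1(C)C`? The step drawn here, read from left to right, is a 1,3-dipolar cycloaddition of a nitrile sulfide to an alkene.

Two bonds have to be made: C7-C3 and S2-C5. Nothing on the drawing breaks outright; two multiple bonds give up order. C7-N4 is drawn as a triple bond on the left and as a double bond on the right, and C3-C5 drops to a single bond.

The nitrile sulfide is a chain of three reacting atoms: C7, N4, S2. C7 carries the difluoromethyl group. N4 is drawn with a formal positive charge. S2 stands at the end of the chain with a formal negative charge and no other substituent. The two ends of that chain, a carbon and a sulfur, are the atoms that take up the new bonds.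

The alkene has two different carbons. C5 carries one hydrogen and the single-bonded oxygen of the acetate group, and C3 carries two methyl groups and no hydrogen. The pairing as drawn joins C7 to C3 and S2 to C5. The carbonyl of the acetate group takes no part in the bond changes.

The product has a new five-membered ring made of S2, N4, C7, C3 and C5, with the sulfur-nitrogen bond of the nitrile sulfide kept inside it and both formal charges gone. C3 is now a quaternary carbon bearing its two methyl groups, and C5 is a stereocentre bearing sulfur, the acetate oxygen and its hydrogen.

Counted from the complex of the two partners: electronic energies, gas phase, geometries from B3LYP-D3(BJ)/def2-SVP throughout. Counted from the separated molecules this step's barrier at B3LYP-D3(BJ)/def2-SVP is 1.4 kcal/mol: the two first bind to a complex 8.6 kcal/mol below them, and it is from that complex that the climb to the saddle point starts; so the barriers here count from it. The depth of the complex is no sharp number here: in a double-zeta basis close partners borrow each other's basis functions, and that lowers both the complex and the transition state by a few kcal/mol against the separated molecules. This step's barrier reads 10.0 kcal/mol at B3LYP-D3(BJ)/def2-SVP and 13.6 kcal/mol at ωB97M-V/def2-TZVP, a move by +3.6 kcal/mol. Its class, 667 steps computed alike, has a median of +2.8 kcal/mol for that change, with eight of ten from +1.7 kcal/mol to +4.0 kcal/mol: this step lies inside that span. For a next step of this class computed alike: add the class's median to the barrier at B3LYP-D3(BJ)/def2-SVP and allow for 1.2 kcal/mol: in eight of ten or more of these steps the sum lay that near the barrier at ωB97M-V/def2-TZVP. On this step itself 10.0 kcal/mol with the median added gives 12.8 kcal/mol, 0.8 kcal/mol from the 13.6 kcal/mol at ωB97M-V/def2-TZVP: within that allowance; with nothing added the two barriers lie 3.6 kcal/mol apart; this step is one of the 667 steps counted.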